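Let us start with what is drawn on the board: `COC/[CH:9]=[N+:2]1\CCC(=O)[N-:1]1.[CH2:6]=[O:7]>>COC[C@H:9]1[N:2]2CCC(=O)[N:1]2[O:7][CH2:6]1`. C9 carries a methoxymethyl group and one hydrogen, and it is double-bonded to N2, which bears the formal positive charge. N2 and N1 are neighbours in a five-membered ring. N1 bears the formal negative charge and stands next to the carbonyl carbon of that ring. In the partner, C6 carries two hydrogens and is double-bonded to O7.

Two bonds form, C9-C6 and N1-O7. C9-N2 drops to a single bond, and C6-O7 drops to a single bond. The product has a second five-membered ring, and it shares N1 and N2 with the first.

As drawn, from left to right, this step is a 1,3-dipolar cycloaddition of an azomethine imine to a carbonyl group. This way round is one of two ways in which these two partners could add; calculation alone does not settle which way such partners take in an experiment.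

We take the saddle point and the minima on both sides as optimised at B3LYP-D3(BJ)/def2-SVP, in the gas phase. Every other level is a single point on those geometries. So we have two questions for the board. How high is the barrier at the geometry's own level? And what does each of the other levels give for this saddle point?

The setting, unless another is named: electronic energy, B3LYP-D3(BJ)/def2-SVP, the gas phase, with a barrier measured from the separated molecules. In the calculation, the step has a barrier that comes to 12.6 kcal/mol in electronic energy above the separated molecules at B3LYP-D3(BJ)/def2-SVP in the gas phase. We keep the basis set, leave out the dispersion term, and write down a barrier that comes to 18.0 kcal/mol in electronic energy above the separated molecules at B3LYP/def2-SVP//B3LYP-D3(BJ)/def2-SVP in the gas phase. Still on this basis set, the next line carries a barrier that comes to 13.1 kcal/mol in electronic energy above the separated molecules at ωB97X-D/def2-SVP//B3LYP-D3(BJ)/def2-SVP in the gas phase. Two levels with other basis sets remain. One of them gives a barrier that comes to 16.1 kcal/mol in electronic energy above the separated molecules at M06-2X/6-311+G(d,p)//B3LYP-D3(BJ)/def2-SVP in the gas phase. The other gives a barrier that comes to 15.4 kcal/mol in electronic energy above the separated molecules at ωB97M-V/def2-TZVP//B3LYP-D3(BJ)/def2-SVP in the gas phase.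

Now the two ends of the path, with the same levels in the same order. We begin with a reaction energy that comes to 6.8 kcal/mol in electronic energy between the separate, relaxed molecules of the two sides at B3LYP-D3(BJ)/def2-SVP in the gas phase. Beneath it goes a reaction energy that comes to 11.5 kcal/mol in electronic energy between the separate, relaxed molecules of the two sides at B3LYP/def2-SVP//B3LYP-D3(BJ)/def2-SVP in the gas phase. The third line is a reaction energy that comes to 0.3 kcal/mol in electronic energy between the separate, relaxed molecules of the two sides at ωB97X-D/def2-SVP//B3LYP-D3(BJ)/def2-SVP in the gas phase. Then we add a reaction energy that comes to 3.7 kcal/mol in electronic energy between the separate, relaxed molecules of the two sides at M06-2X/6-311+G(d,p)//B3LYP-D3(BJ)/def2-SVP in the gas phase. The column closes with a reaction energy that comes to 1.8 kcal/mol in electronic energy between the separate, relaxed molecules of the two sides at ωB97M-V/def2-TZVP//B3LYP-D3(BJ)/def2-SVP in the gas phase.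

What remains is to set the barriers against the geometry's own level, one line at a time. We take the dispersion term on its own to begin with: at B3LYP-D3(BJ)/def2-SVP, in electronic energy, the D3(BJ) dispersion term lowers the barrier, counted from the separated molecules, by 5.4 kcal/mol. On the next line, in electronic energy in the gas phase, the change from B3LYP-D3(BJ)/def2-SVP to ωB97X-D/def2-SVP//B3LYP-D3(BJ)/def2-SVP moves the barrier, counted from the separated molecules, by 0.5 kcal/mol: the two values count as about the same. Then, in electronic energy in the gas phase, the change from B3LYP-D3(BJ)/def2-SVP to M06-2X/6-311+G(d,p)//B3LYP-D3(BJ)/def2-SVP raises the barrier, counted from the separated molecules, by 3.5 kcal/mol. And on the closing line, in electronic energy in the gas phase, the change from B3LYP-D3(BJ)/def2-SVP to ωB97M-V/def2-TZVP//B3LYP-D3(BJ)/def2-SVP raises the barrier, counted from the separated molecules, by 2.8 kcal/mol.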